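The step as drawn is `[CH:2]#[N+:9][NH-:3].c1cc(C[C:5]#[CH:1])co1>>c1cc(C[c:5]2[nH:3][n:9][cH:2][cH:1]2)co1`. The nitrile imine `[CH:2]#[N+:9][NH-:3]` is a chain of three atoms: C2 carries one hydrogen and a triple bond to N9, N9 carries the formal positive charge, and N3 carries one hydrogen and the formal negative charge. Neither C2 nor N3 bears a carbon group. The alkyne `c1cc(C[C:5]#[CH:1])co1` has its triple bond between C1 and C5. C1 is the terminal carbon, with one hydrogen, and C5 carries a methylene group that joins it to a furan ring.

The step drawn here, read from left to right, is a 1,3-dipolar cycloaddition of a nitrile imine to an alkyne.

Reading the two sides against each other, C2 must bond to C1 and N3 must bond to C5. These two new bonds close a ring of C1, C2, N9, N3 and C5 in `c1cc(C[c:5]2[nH:3][n:9][cH:2][cH:1]2)co1`. In that ring N9 stands between C2 and N3, and C1 and C5 are neighbours. The hydrogen on N3 and the methylene group on C5 are carried over from the two sides.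

What is open is where the transition state lies, how far the bonds have come there, and how high the barrier stands. For what comes, unless something else is named, an energy here is an electronic energy at B3LYP-D3(BJ)/def2-SVP in the gas phase and a barrier is counted from the complex of the two partners. Further, charges are IAO charges and bond orders are Wiberg bond orders in the IAO basis.

Where does the transition state lie? The transition state lies at 20% of the stretch of the path in which the bonds change.

What do C2-C1 and N3-C5 measure there? Once 20% of the stretch of the path in which the bonds change lies behind, the electronic energy at B3LYP-D3(BJ)/def2-SVP in the gas phase has come to 13.0 kcal/mol above the complex of the two partners; C2-C1 measures 2.30 Å (bond order 0.24), N3-C5 measures 2.47 Å (0.18).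

How far have the bond changes come at that saddle point? Judged by how far the bond changes have come at the transition state, 16% on average (under 40% early, over 60% late), the transition state is early; the per cent of the stretch says where it lies on the way, which is another measure.

How high is the climb to the transition state? The calculation gives a 13.0 kcal/mol barrier above the complex of the two partners, in electronic energy at B3LYP-D3(BJ)/def2-SVP in the gas phase. Beside that figure stands a 13.9 kcal/mol barrier above the complex of the two partners, in electronic energy at ωB97M-V/def2-TZVP//B3LYP-D3(BJ)/def2-SVP in the gas phase.

Along the path the bonds change in one stage.

What do C2-C1 and N3-C5 measure toward the close of that stretch? Once 99% of the stretch of the path in which the bonds change lies behind, the electronic energy at B3LYP-D3(BJ)/def2-SVP in the gas phase has come to 89.6 kcal/mol below the complex of the two partners; C2-C1 measures 1.44 Å (bond order 1.27), N3-C5 measures 1.45 Å (1.18). The path goes on beyond the point at 99% of that stretch: the energy there is still 14.3 kcal/mol above the minimum at the product end of the path. The whole step carries a reaction energy of -103.9 kcal/mol between the minima at the two ends of the path, in electronic energy at B3LYP-D3(BJ)/def2-SVP in the gas phase.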